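`c1ccc([C:5]#[N+:1][N-:6][C:9](c2cccnc2)=[CH2:8])cc1>>c1ccc([C:5]2=[N:1][N:6]=[C:9](c3cccnc3)[CH2:8]2)cc1`

`c1ccc([C:5]#[N+:1][N-:6][C:9](C2CC2)=[CH2:8])cc1>>c1ccc([C:5]2=[N:1][N:6]=[C:9](C3CC3)[CH2:8]2)cc1`

One class holds both reactions shown: taken from left to right as drawn, either one is a 1,5-electrocyclisation of an N-vinyl nitrile imine.

In the 3-pyridyl member and the cyclopropyl member alike, a phenyl group stands on C5, and the labelled atoms run in the same sequence: C5, N1, N6, C9, C8, with C8 a methylene carbon. On the left-hand side of each member this sequence is an open chain. C5 and N1 share a triple bond, N1 bears a formal positive charge, N6 bears a formal negative charge, and C9 and C8 share a double bond. The right-hand side of each member is a five-membered ring of two adjacent nitrogens and three carbons, with no formal charges. The one new bond is C5-C8, which joins the two ends of the chain and closes that ring. The triple bond between C5 and N1 is gone, and C5-N1 is a double bond on the right-hand side. The double bond between C9 and C8 is gone as well: C9-C8 drops to a single bond. N6-C9 rises to a double bond. The one group changed is the substituent on C9: a 3-pyridyl group in the 3-pyridyl member, a cyclopropyl group in the cyclopropyl member. On both sides of each member this group sits directly on C9, an atom whose bonds to N6 and C8 both change, and the group's own bonds stay as drawn.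

Structures are not part of the comparison: reactants and products are those of B3LYP-D3(BJ)/def2-SVP, and so are the harmonic frequencies; both reaction energies are defined alike: the difference between the reactant and the product, each at its lowest located minimum, with the left-hand side subtracted; two reaction energies within 1.0 kcal/mol of each other are too close to call; otherwise the more negative one is named as the lower; the reaction energies compared come from the single level B3LYP-D3(BJ)/def2-SVP, for the gas phase; the zero-point-corrected energy of a molecule is its electronic energy together with what its harmonic vibrations hold at absolute zero. In electronic energy, -41.9 kcal/mol is computed as the reaction energy of the 3-pyridyl member, -40.4 kcal/mol as that of the cyclopropyl member, so that the 3-pyridyl member lies 1.5 kcal/mol lower. In the zero-point-corrected energy the 3-pyridyl member shows a reaction energy of -40.3 kcal/mol, the cyclopropyl member one of -38.9 kcal/mol; the 3-pyridyl member's reaction energy is the lower of the two, by 1.4 kcal/mol. Subtracting the 3-pyridyl member's reaction energy from the cyclopropyl member's gives the energy of a formal exchange: the cyclopropyl member's reaction forwards, the 3-pyridyl member's backwards. From electronic energy to the zero-point-corrected energy, +1.6 kcal/mol is the shift of the 3-pyridyl member's reaction energy and +1.5 kcal/mol that of the cyclopropyl member's; the difference between the two changes by 0.1 kcal/mol, from +1.5 kcal/mol to +1.4 kcal/mol. For this class the count runs over 86 pairs, which draw on 59 reactions: signs aside, the median is 1.6 kcal/mol for a reaction energy's shift and 0.1 kcal/mol for a difference's change, and 0.2 kcal/mol bounds the change in eight pairs out of ten; ranking is possible in electronic energy for 54 pairs: in the zero-point-corrected energy the ranking comes out the same in 52, opposite in none, too close to call in 2; this pair is part of that count. If a further pair from the class is to be judged, no correction is applied: the difference in electronic energy is taken over in the zero-point-corrected energy, and eight times out of ten that misses by 0.2 kcal/mol or less; of the 54 ranked pairs the ranking survives in 52; single reaction energies are shifted at least twice as much, 1.6 kcal/mol against 0.1 kcal/mol in the median; what is measured is the change of the kind of energy, not the error of the harmonic treatment. Carried over unchanged, this pair's difference would be off by 0.1 kcal/mol, within the 0.2 kcal/mol allowed; the ranking is the same both times: the 3-pyridyl member lies lower in electronic energy and in the zero-point-corrected energy.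

How often such an estimate holds was counted on some computed cases of the class; for further cases it may hold less often.

B3LYP-D3(BJ)/def2-SVP puts the electronic reaction energies too high: on the same geometries ωB97M-V/def2-TZVP gives -52.4 kcal/mol for the 3-pyridyl member and -51.6 kcal/mol for the cyclopropyl member.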